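Which bonds change in the reaction `[CH:8]#[N+:6][CH2-:2].CCOC(=O)/[CH:7]=[CH:1]/C>>CCOC(=O)[C@H:7]1[CH:8]=[N:6][CH2:2][C@@H:1]1C`, and what margin belongs to its barrier and to the barrier of a further reaction of its class?

As drawn, from left to right, this step is a 1,3-dipolar cycloaddition of a nitrile ylide to an alkene.

Three atoms of the ylide take part. C8 is the end that carries one hydrogen, and its only other partner is N6, through a triple bond. N6 is the central atom: it bears the positive formal charge and has no substituent of its own. C2 is a methylene end with two hydrogens and the negative formal charge, joined to N6 by a single bond.

Two atoms of the alkene take part. C7 carries one hydrogen and the ester group, an ethyl ester whose carbonyl carbon is bonded directly to C7. C1 carries one hydrogen and a methyl group. The double bond C7-C1 is drawn trans.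

The two ends of the ylide differ, and so do the two ends of the alkene, so the drawing fixes one pairing out of two: C8 goes with C7, and C2 goes with C1. Two bonds form, C8-C7 and C2-C1. C7-C1 drops to a single bond. The triple bond of the ylide appears in the product as a double bond.

New in the product is a ring of five atoms with one nitrogen in it, running C7, C8, N6, C2, C1 and back to C7. Neither N6 nor C2 bears a formal charge any more. C8 now bears its hydrogen, C7 and a double bond to N6, while C2 is a ring methylene carbon bonded to C1. C7 bears the ester group and C1 the methyl group, and each of these two carbons is a stereocentre as drawn.

B3LYP-D3(BJ)/def2-SVP for energies, geometries and harmonic frequencies alike, ideal gases at 298.15 K and 1 atm each; in this class two molecules meet at the saddle point, and barriers count from the separated molecules. A Gibbs free energy of activation adds to the electronic barrier the changes in zero-point energy, thermal enthalpy and, times minus the temperature, entropy. The barrier goes from 2.1 kcal/mol in electronic energy to 15.4 kcal/mol in free energy: by +13.3 kcal/mol. Two molecules become one unit at the saddle point, so free motion turns into vibration: the entropy term alone comes to +12.4 kcal/mol. 104 reactions of the class are counted: their median correction is +13.2 kcal/mol, and four of five run from +12.6 kcal/mol to +13.8 kcal/mol; here it lies inside that range. Adding 13.2 kcal/mol to the electronic barrier of each of these reactions gave the one in free energy to within 0.6 kcal/mol in at least four cases in five: the margin to keep. Here: 2.1 kcal/mol plus 13.2 kcal/mol makes 15.3 kcal/mol, against 15.4 kcal/mol computed: 0.1 kcal/mol apart, inside the margin.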